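`Cl[C:1](=[CH2:8])[CH:5]=[O:7].C1C[CH:9]=[CH:3]O1>>Cl[C:1]1=[CH:5][O:7][C@H:9]2CCO[C@H:3]2[CH2:8]1`

`CC[C:1](=[CH2:8])[CH:5]=[O:7].C1C[CH:9]=[CH:3]O1>>CC[C:1]1=[CH:5][O:7][C@@H:9]2CCO[C@@H:3]2[CH2:8]1`

Read from left to right, both reactions drawn here are of one class: each is a hetero-Diels-Alder reaction of a heterodiene with an alkene.

The single change between the two structures is the group on C1: a chlorine atom in the chloro member, an ethyl group in the ethyl member. In both members the heterodiene is an unsaturated aldehyde, with the terminal methylene carbon C8 doubly bonded to C1, and C1 joined to the aldehyde carbon C5, which carries O7. The alkene is the same molecule in both members: a dihydrofuran, a five-membered ring with one oxygen, whose double bond joins C9 and C3. C3 bears the ring oxygen, and C9 bears a ring methylene carbon. Two bonds form, C8-C3 and O7-C9. C8-C1 drops to a single bond, as do C5-O7 and C3-C9, and C1-C5 rises to a double bond. The changed group thus sits on an inner carbon of the heterodiene, an atom that forms no new bond to the alkene, right next to C8, which does. Each product is a bicycle: a new six-membered ring of C1, C5, O7, C9, C3 and C8, with one oxygen, fused along C3-C9 to the five-membered ring of the former alkene.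

For either member a barrier is the height above the separated molecules; the barriers are told at B3LYP-D3(BJ)/def2-SVP, in the gas phase, all of them; no lower barrier is named where the two lie within 1.0 kcal/mol; both kinds of energy are asked on one set of geometries, optimised at B3LYP-D3(BJ)/def2-SVP, with the harmonic frequencies from there; to get the zero-point-corrected energy, the harmonic vibrations' zero-point energy is added to the electronic energy.

The chloro member's barrier stands at 17.3 kcal/mol and the ethyl member's at 21.2 kcal/mol in electronic energy; the gap is 3.9 kcal/mol, and the lower barrier is the chloro member's.

For the chloro member the barrier in the zero-point-corrected energy is 18.9 kcal/mol, for the ethyl member it is 22.5 kcal/mol: the two lie 3.6 kcal/mol apart, and the chloro member has the lower barrier.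

Going from electronic energy to the zero-point-corrected energy, the barrier of the chloro member moves by +1.6 kcal/mol, that of the ethyl member by +1.3 kcal/mol; the gap, the ethyl member's barrier less the chloro member's, goes from +3.9 kcal/mol to +3.6 kcal/mol: a move of 0.3 kcal/mol.

For the 110 pairs counted in this class, which 138 reactions make up, a barrier's move has a median size of 1.7 kcal/mol, a gap's move one of 0.2 kcal/mol, and eight of ten gaps move by no more than 0.2 kcal/mol; the order that is called in electronic energy, in 65 pairs, stands in the zero-point-corrected energy in 64, is turned round in none and is too close to call in 1; the count holds this pair too.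

If a further pair of this class is in question, the gap in the zero-point-corrected energy is usually found within 0.2 kcal/mol of the gap in electronic energy; a barrier by itself moves by 1.7 kcal/mol in the median, at least twice as far as a gap (0.2 kcal/mol); how true the harmonic treatment is lies outside these numbers.

With 0.3 kcal/mol, the move of this pair's gap lies beyond the 0.2 kcal/mol that eight of ten keep; the pair's order holds: the chloro member has the lower barrier in electronic energy and in the zero-point-corrected energy.

How often such an estimate holds was counted on some computed cases of the class; for further cases it may hold less often.

B3LYP-D3(BJ)/def2-SVP puts the electronic barriers too low: on the same geometries ωB97M-V/def2-TZVP gives 25.0 kcal/mol for the chloro member and 28.9 kcal/mol for the ethyl member.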